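What would a forecaster look at first in this step? The reaction, with its reacting atoms labelled, is `CC(=O)[CH2:9][C@H:4](c1ccccc1)[O:6][C:7](C)=[O:2]>>CC(=O)/[CH:9]=[CH:4]\c1ccccc1.C[C:7](=[O:6])[OH:2]`.

The step drawn here, read from left to right, is an ester pyrolysis (syn elimination of an acid from a carboxylic or carbonic ester).

The forecaster thought first of the groups beside the two reacting carbons. C4 carries the phenyl ring and the ester oxygen O6. The forecaster reasoned that any positive charge gathering on C4 would spread into that ring. That should give the transition state a more heterolytic character. C9 carries H9 and stands next to the ketone carbonyl. The forecaster expected H9 to be comparatively acidic there. Negative charge building on C9 should also be stabilised.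

How high should the barrier be? The forecaster reasoned that both effects would lower it. Growing conjugation between the ketone and the new double bond was thought to help further along the path. The forecaster expected a barrier below that of an unactivated ester.

What should the saddle point look like? The forecaster expected the carbon-oxygen bond C4-O6 to be mostly broken there. H9 should be only partly transferred, with H9-C9 just beginning to break. The forecaster concluded that these two bonds would place the transition state midway along the path.

The drawing fixes which bonds are at stake. One bond forms, H9-O2, and two break, H9-C9 and C4-O6. C9-C4 rises to a double bond, O6-C7 rises to a double bond, and C7-O2 drops to a single bond.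

What kind of path links the two ends? In the calculation, the path runs in one stage. At the transition state the reacting atoms form a ring of six atoms. The shape there is s-cis: the non-reacting carbonyl group on C9 has its oxygen on the same side of its bond to C9 as the forming double bond C9-C4.

How high is the barrier? What follows is electronic energy at B3LYP-D3(BJ)/def2-TZVP on geometries from B3LYP-D3(BJ)/def2-SVP in the gas phase wherever nothing else is named, with each barrier counted from the minimum at the reactant end of the path. With the saddle point and the minima on both sides kept as optimised at B3LYP-D3(BJ)/def2-SVP, the barrier in electronic energy above the minimum at the reactant end of the path in the gas phase comes to 34.0 kcal/mol at B3LYP-D3(BJ)/def2-SVP, 34.8 kcal/mol at B3LYP/6-31G(d), 45.4 kcal/mol at M06-2X/6-31G(d), 42.3 kcal/mol at M06-2X/def2-TZVP and 32.4 kcal/mol at B3LYP-D3(BJ)/def2-TZVP. The blind forecast of 36.0 kcal/mol for the barrier in electronic energy above the minimum at the reactant end of the path at B3LYP-D3(BJ)/def2-TZVP//B3LYP-D3(BJ)/def2-SVP in the gas phase was 3.6 kcal/mol too high. The step as a whole comes with a reaction energy of 0.2 kcal/mol in electronic energy between the minima at the two ends of the path at B3LYP-D3(BJ)/def2-TZVP//B3LYP-D3(BJ)/def2-SVP in the gas phase.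

Where does the hydrogen stand at the saddle point? The optimised structures have an H9-C9 distance of 1.10 Å at the reactant end of the path and an H9-C9 distance of 1.32 Å at the transition state. The forecast of 1.35 Å for H9-C9 was 0.03 Å too long, which counts as a hit. On its way to the acetate oxygen, the same hydrogen shows an H9-O2 distance of 1.30 Å and an H9-O2 distance of 0.98 Å at the product end of the path.

The carbon-oxygen bond is the next one to measure. Its computed values are a C4-O6 distance of 1.45 Å at the reactant end of the path and a C4-O6 distance of 2.01 Å at the transition state. The forecast of 2.15 Å for C4-O6 was 0.14 Å too long, which counts as a hit.

How far have the bonds come at the saddle point? Bond orders are Wiberg bond orders in the IAO basis and charges are IAO charges, at B3LYP-D3(BJ)/def2-SVP. Among the two breaking bonds, the bond order of C4-O6 at the transition state, 0.35, is smaller than that of H9-C9, 0.46. The new bond stands at an H9-O2 bond order of 0.37 at the transition state. Around the ring, the computed structure has a C9-C4 bond order of 1.21, an O6-C7 bond order of 1.47 and a C7-O2 bond order of 1.40.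

The hydrogen in transit can also be followed by its charge, with 0.13 e on H9 at the reactant end of the path and 0.28 e on H9 at the transition state. The ester oxygen has -0.34 e on O6 at the reactant end of the path and -0.45 e on O6 at the transition state.

Bond by bond, H9-O2 stands at 46% of its change in bond order; H9-C9 stands at 53% of its change in bond order; C4-O6 stands at 60% of its change in bond order. By bond order, H9-C9 is thus further along than the forecaster's "just beginning to break". Over the whole ring, the three forming and breaking bonds have made 53% of their change in bond order on average. The structure has a synchronicity of 0.93 at the transition state. The blind forecast that the transition state would be central holds: the transition state is central.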